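How high is the barrier of this step, and what does "the barrier" mean when one saddle point can be quoted with several numbers?

Look first at what sits on the reacting atoms of `C[S@:6]([CH2:9][CH:5]=[CH2:4])=[N:2]S(=O)(=O)CC#N>>C[S:6][N:2](S(=O)(=O)CC#N)[CH2:4][CH:5]=[CH2:9]`. S6 bears a methyl group and the allyl chain through C9, and a double bond joins it to N2. N2 bears a sulfonyl group, which carries a cyanomethyl group. Along the chain, C5 is double-bonded to the end carbon C4. The C4-N2 bond forms and the C9-S6 bond breaks, while C4-C5 drops to a single bond and C5-C9 rises to a double bond.

The step drawn here, read from left to right, is a [2,3] rearrangement of an allyl sulfilimine to an N-allyl sulfenamide.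

From the structures one would expect N2 to attack C4 as a good nucleophile. S6 should release C9 readily. The forecaster reasoned that the sulfonyl group would temper that nucleophilicity and stabilize the starting sulfilimine, raising the barrier. It reasoned that the intramolecular, preorganized character of the shift would work against that rise. The forecaster also argued that a stronger carbon-nitrogen single bond and an ordinary sulfur-nitrogen single bond would replace a carbon-sulfur bond and a weak sulfur-nitrogen double bond. The step should run downhill, since the charge separation of the reactant would be relieved.

For the numbers, a convention comes first: unless something else is named, barriers are counted from the reactant at its lowest located minimum and given in electronic energy, in the gas phase, at ωB97M-V/def2-TZVP//B3LYP-D3(BJ)/def2-SVP. The saddle point gives a barrier of 22.3 kcal/mol at ωB97M-V/def2-TZVP//B3LYP-D3(BJ)/def2-SVP in the gas phase, in electronic energy, above the reactant at its lowest located minimum. The blind forecast of 19.0 kcal/mol for the barrier in electronic energy above the reactant at its lowest located minimum at ωB97M-V/def2-TZVP//B3LYP-D3(BJ)/def2-SVP in the gas phase turned out 3.3 kcal/mol too low.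

Now go through the kinds of energy, one at a time. Vibration enters first, and the step has a barrier of 21.6 kcal/mol at ωB97M-V/def2-TZVP//B3LYP-D3(BJ)/def2-SVP in the gas phase, in electronic energy with zero-point energy, above the reactant at its lowest located minimum. Enthalpy is the next kind, with a barrier of 21.3 kcal/mol at ωB97M-V/def2-TZVP//B3LYP-D3(BJ)/def2-SVP in the gas phase, in enthalpy, above the reactant at its lowest located minimum.

The free energy of activation is the free-energy gap between the saddle point and the reactant, the quantity that enters the rate of a step. Here the calculation arrives at a barrier of 22.0 kcal/mol at ωB97M-V/def2-TZVP//B3LYP-D3(BJ)/def2-SVP in the gas phase, in free energy (harmonic, 1 atm), above the reactant at its lowest located minimum. The treatment of low modes comes with a barrier of 21.9 kcal/mol at ωB97M-V/def2-TZVP//B3LYP-D3(BJ)/def2-SVP in the gas phase, in free energy (low modes after Grimme, 1 atm), above the reactant at its lowest located minimum. The standard state is the last choice, and the harmonic count gives a barrier of 22.0 kcal/mol at ωB97M-V/def2-TZVP//B3LYP-D3(BJ)/def2-SVP in the gas phase, in free energy (harmonic, 1 M), above the reactant at its lowest located minimum. The low modes after Grimme then leave a barrier of 21.9 kcal/mol at ωB97M-V/def2-TZVP//B3LYP-D3(BJ)/def2-SVP in the gas phase, in free energy (low modes after Grimme, 1 M), above the reactant at its lowest located minimum.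

There is also the question of where the count starts. The path has a minimum of its own at the reactant end, and from there the step has a barrier of 22.3 kcal/mol at ωB97M-V/def2-TZVP//B3LYP-D3(BJ)/def2-SVP in the gas phase, in electronic energy, above the minimum at the reactant end of the path.

Where does the step lead? The step shows a reaction energy of -13.7 kcal/mol at ωB97M-V/def2-TZVP//B3LYP-D3(BJ)/def2-SVP in the gas phase, in electronic energy, between the reactant and the product, each at its lowest located minimum. The blind forecast of -22.0 kcal/mol for the reaction energy in electronic energy between the reactant and the product, each at its lowest located minimum at ωB97M-V/def2-TZVP//B3LYP-D3(BJ)/def2-SVP in the gas phase turned out 8.3 kcal/mol too low. The path has a reaction energy of -9.8 kcal/mol at ωB97M-V/def2-TZVP//B3LYP-D3(BJ)/def2-SVP in the gas phase, in electronic energy, between the minima at the two ends of the path. The calculation gives a reaction energy of -19.9 kcal/mol at B3LYP-D3(BJ)/def2-SVP in the gas phase, in electronic energy, between the minima at the two ends of the path.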